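The bonds at stake in `C[SiH:5](C)[CH2:6]/[CH:4]=[CH:9]/c1ccc(F)cc1>>C[SiH:5](C)[C@@H:9](c1ccc(F)cc1)[CH:4]=[CH2:6]` come first. Si5-C9 forms. Si5-C6 breaks. As drawn, from left to right, this step is a 1,3-silyl shift of an allylsilane.

Start with the reactant. Si5 carries two methyl groups and one hydrogen, and its fourth bond goes to C6, a methylene carbon. C6 is attached to C4, and C4 is double-bonded to C9, with the chain drawn trans across that double bond. C4 and C9 each carry one hydrogen. C9 also carries the aryl group, a benzene ring with fluorine para to the point of attachment. The three carbons C6, C4 and C9 make up the allyl frame, with silicon at one end of it and the ring at the other. As drawn, the reactant has no stereocentre.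

Two further bonds change order: C6-C4 rises to a double bond, and C4-C9 drops to a single bond. The chain of three carbons stays in one piece. The two methyl groups and the hydrogen stay on silicon, the fluorine stays on the ring, and no ring opens or closes in this step.

New in the product are the silicon-carbon bond at C9 and the terminal double bond, which makes C6 and C4 a vinyl group. C9 now bears silicon, the aryl ring, the vinyl group and one hydrogen: four different groups, drawn as a stereocentre with one defined configuration.

On geometries from B3LYP-D3(BJ)/def2-SVP throughout: electronic energies in the gas phase, with barriers from the reactant at its lowest located minimum. This step's barrier is 48.6 kcal/mol at B3LYP-D3(BJ)/def2-SVP and 47.5 kcal/mol at B3LYP-D3(BJ)/def2-TZVP: it moves by -1.1 kcal/mol. That move has a median of -1.3 kcal/mol in its class (34 steps computed alike) and runs from -1.6 kcal/mol to -1.1 kcal/mol in eight of ten: this step lies at the upper edge of that span. In eight of ten or more of these steps the class's median, added to the barrier at B3LYP-D3(BJ)/def2-SVP, gave the barrier at B3LYP-D3(BJ)/def2-TZVP to within 0.3 kcal/mol: on a next step of the class computed alike allow for that much. This step's own sum, 47.3 kcal/mol, misses its barrier at B3LYP-D3(BJ)/def2-TZVP by 0.2 kcal/mol: within the allowance.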